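All the forecaster could see were the drawn structures and the list of bonds that change; no energy, no length and no bond order from the calculation reached it. The reaction as drawn is `C/[N:2]=[CH:6]\C.[H]/[N:4]=[CH:3]/N>>C[N:2]1[C@H:6](C)[NH:4][C@@H:3]1N`. Read it as you would read any scheme: two small molecules, each with one carbon-nitrogen double bond, go in and one ring of four atoms comes out. Partner A is `C/[CH:6]=[N:2]\C`, which bears N2 and C6, and partner B is `[H]/[N:4]=[CH:3]/N`, which bears C3 and N4. On partner A, N2 carries a methyl group and C6 carries a methyl group and a hydrogen. On partner B, N4 carries a hydrogen and C3 carries an amino group and a hydrogen. In the product the ring runs N2, C6, N4, C3 and back to N2, and every one of those groups stays on its atom. C6-N4 and N2-C3 are the new bonds, and C6-N2 and C3-N4 each drop to a single bond. No atom leaves; the two molecules simply add.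

From these drawings the forecaster reasoned its way to a barrier, two lengths and a look for the transition state. The forecaster argued that a suprafacial union of two double bonds in one go was electronically disfavored. It reasoned that the barrier would have to pay for twisting both double bonds out of conjugation and for building the ring. The forecaster thought that the forbidden geometry would add its own price on top. The forecaster inferred the two lengths from the substituents. The forecaster reasoned that the amino group on C3 fed electron density into N4 and made N4 the most nucleophilic atom present. It expected the same amino group to make C3 a poor electrophile. The forecaster judged C6 to be the electrophilic carbon of partner A and N2 to be a moderate nucleophile. So N4 meeting C6 should be the natural first contact. C6-N4 should therefore be fairly short at the transition state, and N2-C3 should lag behind with the ring still open on that side. The forecaster concluded that one bond largely made and the other just beginning would make a central transition state.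

That is as far as the drawings go. Now the calculation. Does the ring close in one go or by way of an intermediate? The path has a single stage. At the saddle point the four reacting atoms form a ring, and the next question is how far apart they stand. The optimised structure has a C6-N4 distance of 1.95 Å at the transition state. The forecast of 1.85 Å for C6-N4 is 0.10 Å shorter than the calculated value and counts as a hit. Across the ring stands an N2-C3 distance of 2.07 Å. The forecast of 2.30 Å for N2-C3 is 0.23 Å longer than the calculated value. For scale, compare a C6-N4 distance of 1.48 Å at the product end of the path and an N2-C3 distance of 1.49 Å.

Distances tell part of the story; bond orders tell how much bonding has moved. Bond orders are Wiberg bond orders in the IAO basis and charges are IAO charges, at B3LYP-D3(BJ)/def2-SVP. The two bonds being made show a C6-N4 bond order of 0.42 at the transition state and an N2-C3 bond order of 0.33. The two old double bonds show a C6-N2 bond order of 1.35 and a C3-N4 bond order of 1.18. How much of the road is that? C6-N4 has covered 43% of the way to its product bond order, and N2-C3 has covered 35% of the way to its product bond order. On average the two forming bonds stand at 39% of their change in bond order. One figure for the balance between the two new bonds is a synchronicity of 0.90 at the transition state. On the look of the saddle point, the blind forecast that the transition state would be central does not hold: the saddle point is early.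

What remains is cost, and cost needs a convention. Energies are given in electronic energy at ωB97M-V/def2-TZVP//B3LYP-D3(BJ)/def2-SVP in the gas phase, unless something else is named, and a barrier is counted from the separated molecules. Then the orbitals, the thing a synthetic chemist reaches for when two molecules meet. For the frontier levels, the gap from the HOMO of partner B to the LUMO of partner A at B3LYP-D3(BJ)/def2-SVP, 6.3 eV, is smaller than the gap from the HOMO of partner A to the LUMO of partner B at B3LYP-D3(BJ)/def2-SVP, 7.6 eV. Counting charge on each molecule at the saddle point, partner B has given up 0.11 e of charge at the transition state, and partner A has taken up 0.11 e of charge at the transition state.

Next comes the bill for bending each molecule into the shape it has at the saddle point. The electronic distortion energy of partner B at B3LYP-D3(BJ)/def2-SVP in the gas phase, 20.4 kcal/mol, is larger than that of partner A, 9.6 kcal/mol. The third entry on the bill is the interaction between the two distorted molecules. The 9.6 kcal/mol of electronic energy to distort partner A, the 20.4 kcal/mol of electronic energy to distort partner B and the electronic interaction energy of 17.1 kcal/mol between them add up to the barrier of 47.1 kcal/mol in electronic energy above the separated molecules at B3LYP-D3(BJ)/def2-SVP in the gas phase.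

Last comes the height of the climb. The barrier in electronic energy above the separated molecules in the gas phase, always with the saddle point and the minima on both sides as optimised at B3LYP-D3(BJ)/def2-SVP, comes to 47.1 kcal/mol at B3LYP-D3(BJ)/def2-SVP, 51.1 kcal/mol at M06-2X/def2-TZVP and 50.5 kcal/mol at ωB97M-V/def2-TZVP. The blind forecast of 37.0 kcal/mol for the barrier in electronic energy above the separated molecules at ωB97M-V/def2-TZVP//B3LYP-D3(BJ)/def2-SVP in the gas phase lies 13.5 kcal/mol under the calculated value.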